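`C/[C:5](C1CC1)=[S+:3]\[O-:4].c1coc([C:8]#[CH:9])n1`

The bonds of this step change in a ring of five atoms, C5, S3, O4, C9 and C8, and the reaction as drawn is `C/[C:5](C1CC1)=[S+:3]\[O-:4].c1coc([C:8]#[CH:9])n1>>C[C@@:5]1(C2CC2)[S:3][O:4][CH:9]=[C:8]1c1ncco1`. As drawn, from left to right, this step is a 1,3-dipolar cycloaddition of a sulfine (a thiocarbonyl oxide) to an alkyne. The sulfine `C/[C:5](=[S+:3]\[O-:4])C1CC1` bears a methyl and a cyclopropyl group on C5, with S3 between C5 and O4; formally S3 carries the positive charge and O4 the negative one. The alkyne `[CH:9]#[C:8]c1ncco1` has its terminal hydrogen on C9, and C8 bears a five-membered ring that holds oxygen and nitrogen. C5-C8 forms at one end of the three-atom unit and O4-C9 forms at the other, so the two ends of the sulfine join the two carbons of the alkyne. C5-S3 drops to a single bond, and C8-C9, a triple bond as drawn, stands as a double bond in the product `C[C@@]1(C2CC2)SOC=C1c1ncco1`, a five-membered ring.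

How high is the saddle point between these two ends? From which starting point is that height counted, and what becomes of it when the geometries stay and the energy method changes?

A height needs a convention: unless something else is named, an energy here is an electronic energy at ωB97M-V/def2-TZVP on geometries from B3LYP-D3(BJ)/def2-SVP in the gas phase, and a barrier is counted from the separated molecules. The step then has a 19.5 kcal/mol barrier in electronic energy above the separated molecules at ωB97M-V/def2-TZVP//B3LYP-D3(BJ)/def2-SVP in the gas phase. The same saddle point also carries a 26.7 kcal/mol barrier in electronic energy above the complex of the two partners at ωB97M-V/def2-TZVP//B3LYP-D3(BJ)/def2-SVP in the gas phase. Counted from the complex of the two partners the barrier in electronic energy at B3LYP-D3(BJ)/def2-SVP in the gas phase is 10.6 kcal/mol higher than counted from the separated molecules. Keep basis-set superposition in mind: with a double-zeta basis, partners that sit close use each other's basis functions, so the complex and the saddle point both come out a few kcal/mol too low relative to the separated molecules.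

The geometries now stay as they are, and the method behind the energy changes. Keeping the structures of the saddle point and of the minima on both sides as B3LYP-D3(BJ)/def2-SVP gave them, the barrier in electronic energy above the separated molecules in the gas phase is 7.7 kcal/mol at B3LYP-D3(BJ)/def2-SVP, 10.9 kcal/mol at M06-2X/6-31G(d), 16.2 kcal/mol at PBE0-D3(BJ)/def2-TZVP, 22.3 kcal/mol at ωB97X-D/def2-TZVP and 19.5 kcal/mol at ωB97M-V/def2-TZVP. Three of the other methods can each be held against the level that produced the geometries. For the first of them, set against B3LYP-D3(BJ)/def2-SVP, M06-2X/6-31G(d)//B3LYP-D3(BJ)/def2-SVP raises the barrier, counted from the separated molecules, by 3.2 kcal/mol, both in electronic energy in the gas phase. Next, set against B3LYP-D3(BJ)/def2-SVP, PBE0-D3(BJ)/def2-TZVP//B3LYP-D3(BJ)/def2-SVP raises the barrier, counted from the separated molecules, by 8.5 kcal/mol, both in electronic energy in the gas phase, and set against B3LYP-D3(BJ)/def2-SVP, ωB97X-D/def2-TZVP//B3LYP-D3(BJ)/def2-SVP raises the barrier, counted from the separated molecules, by 14.6 kcal/mol, both in electronic energy in the gas phase.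

What remains is where the step leads. The step has a -56.9 kcal/mol reaction energy in electronic energy between the minima at the two ends of the path at B3LYP-D3(BJ)/def2-SVP in the gas phase. It also has a -48.5 kcal/mol reaction energy in electronic energy between the minima at the two ends of the path at ωB97M-V/def2-TZVP//B3LYP-D3(BJ)/def2-SVP in the gas phase.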